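What can be claimed before any energy is known? Only what the drawing carries, so start there: `C/[N+:3]([O-:6])=[CH:7]/c1cccc(Cl)c1.COC[C:9]#[CH:1]>>COC[C:9]1=[CH:1][C@H:7](c2cccc(Cl)c2)[N:3](C)[O:6]1`. C7 bears a hydrogen and a chlorophenyl ring and is double-bonded to N3. N3 carries a methyl group and the formally negative O6. On the other partner, C1 is the terminal carbon with its hydrogen, and C9 bears the methoxymethyl group. The step drawn here, read from left to right, is a 1,3-dipolar cycloaddition of a nitrone to an alkyne. C7-C1 forms and O6-C9 forms, and the product holds a ring of five atoms. C7-N3 drops to a single bond, and C1-C9 drops from a triple to a double bond.

Three things have to be established here. How high does the saddle point between these two ends stand? From which starting point is that height counted, and what happens to it when the method of calculation changes? Where does the step end?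

A barrier needs its terms stated: energies are given in electronic energy at ωB97M-V/def2-TZVP//B3LYP-D3(BJ)/def2-SVP in the gas phase and a barrier is counted from the separated molecules, unless something else is named. For this saddle point the calculation gives a barrier that comes to 12.9 kcal/mol in electronic energy above the separated molecules at ωB97M-V/def2-TZVP//B3LYP-D3(BJ)/def2-SVP in the gas phase.

But is the separated pair the sole possible zero? The same saddle point also carries a barrier that comes to 19.7 kcal/mol in electronic energy above the complex of the two partners at ωB97M-V/def2-TZVP//B3LYP-D3(BJ)/def2-SVP in the gas phase. How far apart do the two zeros lie? Counted from the complex of the two partners the barrier in electronic energy at B3LYP-D3(BJ)/def2-SVP in the gas phase is 9.2 kcal/mol higher than counted from the separated molecules. One caution: in a basis of this size each partner borrows the other's basis functions once the two are close, which lowers the complex and the transition state by a few kcal/mol against the separated molecules (basis-set superposition).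

The sceptic's next question concerns the method. What does each method make of the same structures? Here the answer is direct: on the geometries optimised at B3LYP-D3(BJ)/def2-SVP, the saddle point's and those of the minima on both sides, the barrier in electronic energy above the separated molecules in the gas phase comes to 9.0 kcal/mol at B3LYP-D3(BJ)/def2-SVP, 16.2 kcal/mol at B3LYP/6-31G(d), 15.1 kcal/mol at M06-2X/def2-TZVP, 7.5 kcal/mol at PBE0-D3(BJ)/def2-SVP and 12.9 kcal/mol at ωB97M-V/def2-TZVP. How far does each one move away from the method of the geometries? Set against B3LYP-D3(BJ)/def2-SVP, B3LYP/6-31G(d)//B3LYP-D3(BJ)/def2-SVP raises the barrier, counted from the separated molecules, by 7.2 kcal/mol; both barriers are in electronic energy in the gas phase. Next, set against B3LYP-D3(BJ)/def2-SVP, M06-2X/def2-TZVP//B3LYP-D3(BJ)/def2-SVP raises the barrier, counted from the separated molecules, by 6.1 kcal/mol; both barriers are in electronic energy in the gas phase. Then, set against B3LYP-D3(BJ)/def2-SVP, PBE0-D3(BJ)/def2-SVP//B3LYP-D3(BJ)/def2-SVP lowers the barrier, counted from the separated molecules, by 1.5 kcal/mol; both barriers are in electronic energy in the gas phase.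

What happens once a surrounding medium enters the calculation? Four continuum models supply an answer. At B3LYP-D3(BJ)/def2-SVP, in electronic energy, a conductor-like polarizable continuum model of toluene in place of the gas phase raises the barrier, counted from the separated molecules, by 2.0 kcal/mol. Next, at B3LYP-D3(BJ)/def2-SVP, in electronic energy, the SMD (solvation model based on density) continuum model of toluene in place of the gas phase raises the barrier, counted from the separated molecules, by 2.1 kcal/mol. Then, at B3LYP-D3(BJ)/def2-SVP, in electronic energy, a conductor-like polarizable continuum model of acetonitrile in place of the gas phase raises the barrier, counted from the separated molecules, by 3.7 kcal/mol. Lastly, at B3LYP-D3(BJ)/def2-SVP, in electronic energy, the SMD (solvation model based on density) continuum model of acetonitrile in place of the gas phase raises the barrier, counted from the separated molecules, by 3.4 kcal/mol.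

One question remains: where does the step lead? The path ends with a reaction energy that comes to -42.4 kcal/mol in electronic energy between the minima at the two ends of the path at ωB97M-V/def2-TZVP//B3LYP-D3(BJ)/def2-SVP in the gas phase. The calculation also gives a reaction energy that comes to -36.9 kcal/mol in electronic energy between the minima at the two ends of the path at B3LYP-D3(BJ)/def2-SVP in the gas phase.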